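Start with the groups at the reacting atoms, as drawn in `COC(=O)c1ccc([C@H:7]2O[CH2:1][CH:2]=[CH:6]2)cc1>>COC(=O)c1ccc(-[c:7]2o[cH:1][cH:2][cH:6]2)cc1.[H][H]`. As drawn, from left to right, this step is a loss of dihydrogen from a five-membered ring (a 1,4-elimination across the ring). Notes to self on the reactant, `COC(=O)c1ccc([C@@H:7]2[CH:6]=[CH:2][CH2:1]O2)cc1`: its five-membered ring holds one oxygen and four carbons, and the ring's double bond joins C2 and C6, each of which carries one hydrogen. C7 has four different neighbours: H7, the ring oxygen, C6 and a benzene ring with a methyl ester group para to C7. That makes C7 the molecule's one stereocentre, drawn with a defined configuration. C1 is the ring's methylene carbon, bearing H1 and a second hydrogen, with the ring oxygen on one side and C2 on the other. The ring oxygen links C7 and C1, the two carbons that give up a hydrogen, and the aryl group stands on C7 alone. Now the changes. H7-C7 breaks, C1-H1 breaks, and H7-H1 forms, which releases `[H][H]`. Within the ring, C6-C2 drops to a single bond, while C7-C6 rises to a double bond and C2-C1 rises to a double bond. New in `COC(=O)c1ccc(-[c:7]2[cH:6][cH:2][cH:1]o2)cc1` is the furan ring with these two double bonds: the stereocentre is gone, C7 bears the aryl group as its substituent, and C1 bears a single hydrogen. Electronic energies in the gas phase, barriers from the reactant at its lowest located minimum; both levels on geometries from B3LYP-D3(BJ)/def2-SVP. The barrier of this step: 52.9 kcal/mol at M06-2X/def2-TZVP; 51.8 kcal/mol at ωB97M-V/def2-TZVP; the move, -1.1 kcal/mol. In its class the 266 steps computed alike have a median move of -1.1 kcal/mol; eight of ten moves range from -1.7 kcal/mol to -0.9 kcal/mol: this step lies inside that span. The barrier at ωB97M-V/def2-TZVP of a next step computed alike is estimated by its barrier at M06-2X/def2-TZVP with the class's median added, give or take 0.6 kcal/mol: eight of ten or more of the counted steps lay inside. Left as it stands, this step's 52.9 kcal/mol at M06-2X/def2-TZVP lies 1.1 kcal/mol from its barrier at ωB97M-V/def2-TZVP; after the median is added the sum, 51.8 kcal/mol, stands 0.0 kcal/mol away, within the allowance. This step is itself among the 266 steps counted.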